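What did the forecaster have in front of it? It had the two structures, the bonds that change, the level, the medium and the question asked, and it had no number from the calculation, neither an energy nor a distance. So we begin where it began and draw the step on the board: `COc1ccc([N:7]=[N+:5]=[N-:1])cc1.OC[C:9]#[CH:3]>>COc1ccc(-[n:7]2[n:5][n:1][c:9](CO)[cH:3]2)cc1`. As drawn, from left to right, this step is a 1,3-dipolar cycloaddition of an azide to an alkyne. Partner A is `COc1ccc([N:7]=[N+:5]=[N-:1])cc1`, which bears N1, N5 and N7, and partner B is `[CH:3]#[C:9]CO`, which bears C3 and C9.

Let us read the drawing slowly. N7 is the azide nitrogen bonded to the aryl ring, and that ring carries a methoxy group para to it. N1 is the terminal nitrogen of the azide, with N5 between the two. C3 is the alkyne carbon that bears the hydrogen, and C9 is the alkyne carbon that bears the hydroxymethyl group. Two bonds form, N7-C3 and N1-C9, and the product has a five-membered ring.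

Now we follow the forecaster's reasoning. The forecaster judged the hydroxymethyl group a weak perturbation and the alkyne essentially unactivated. The forecaster reasoned that the azide would have to bend and the alkyne would have to lose its linearity before the new ring paid anything back. The forecaster concluded that this step would be slow, and it guessed its barrier from that.

For the geometry, the forecaster expected two forming bonds of similar length that would still differ. The forecaster mistakenly thought the aryl group would make N1 the more nucleophilic end, which in an azide is the substituted nitrogen, here N7, and it reasoned that the substituent on C9 could accept some charge. N1-C9 should then be the shorter of the two, with N7-C3 the longer. The forecaster expected both distances to stand far from the final ring bond lengths. The forecaster reasoned that making the new ring would release a great deal of energy, and it inferred an early transition state from that.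

Now we open the calculation and take the forming bonds one at a time. The optimised structure has N7-C3 at 2.19 Å at the transition state. The forecast of 2.27 Å for N7-C3 is 0.08 Å longer than the calculated value and counts as a hit. Turning to the other end of the azide, we write down N1-C9 at 2.19 Å. The forecast of 2.17 Å for N1-C9 is 0.02 Å shorter than the calculated value and counts as a hit. For scale, we put beside these N7-C3 at 1.37 Å at the product end of the path and N1-C9 at 1.36 Å.

Distances alone leave us short of a position on the path, so we want bond orders, and those need a convention on the board: bond orders are Wiberg bond orders in the IAO basis and charges are IAO charges, at B3LYP-D3(BJ)/def2-SVP. The two new bonds carry an N7-C3 bond order of 0.27 at the transition state and an N1-C9 bond order of 0.29. The bonds inside the two partners show an N7-N5 bond order of 1.44, an N5-N1 bond order of 2.09 and a C3-C9 bond order of 2.54. N1-C9 and N7-C3 are about equally far along at the transition state, and on average the two forming bonds stand at 22% of their change in bond order at the transition state. The path runs in one stage. Where on that path does the saddle stand? The blind forecast that the transition state would be early holds: this is an early transition state.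

Next we look at the frontier orbitals of the separate partners. For the azide side we put up the HOMO of partner A at -5.8 eV at B3LYP-D3(BJ)/def2-SVP and the LUMO of partner A at -0.9 eV at B3LYP-D3(BJ)/def2-SVP. For the alkyne side we put up the HOMO of partner B at -7.5 eV at B3LYP-D3(BJ)/def2-SVP and the LUMO of partner B at 0.4 eV at B3LYP-D3(BJ)/def2-SVP. The gap from the HOMO of partner A to the LUMO of partner B at B3LYP-D3(BJ)/def2-SVP, 6.2 eV, is smaller than the gap from the HOMO of partner B to the LUMO of partner A at B3LYP-D3(BJ)/def2-SVP, 6.5 eV.

That leaves the energies, and one convention covers them: unless the sentence names something else, read every energy as electronic energy at ωB97M-V/def2-TZVP on geometries from B3LYP-D3(BJ)/def2-SVP in the gas phase and every barrier as measured from the separated molecules. For the whole step, the calculation places a -74.4 kcal/mol reaction energy between the separate, relaxed molecules of the two sides, in electronic energy at ωB97M-V/def2-TZVP//B3LYP-D3(BJ)/def2-SVP in the gas phase. How high is the climb, and what goes into it? We start with the price of reshaping each partner. The electronic distortion energy of partner A at B3LYP-D3(BJ)/def2-SVP in the gas phase, 19.2 kcal/mol, is larger than that of partner B, 7.8 kcal/mol. Once distorted, the partners meet with an electronic interaction energy of -15.2 kcal/mol between the two distorted partners at the transition state at B3LYP-D3(BJ)/def2-SVP in the gas phase. The 19.2 kcal/mol of electronic energy to distort partner A, the 7.8 kcal/mol of electronic energy to distort partner B and the electronic interaction energy of -15.2 kcal/mol between them add up to the barrier of 11.8 kcal/mol in electronic energy above the separated molecules at B3LYP-D3(BJ)/def2-SVP in the gas phase. For the height of the climb we then take a barrier that comes to 18.3 kcal/mol above the separated molecules, in electronic energy at ωB97M-V/def2-TZVP//B3LYP-D3(BJ)/def2-SVP in the gas phase. The blind forecast of 25.5 kcal/mol for the barrier in electronic energy above the separated molecules at ωB97M-V/def2-TZVP//B3LYP-D3(BJ)/def2-SVP in the gas phase lies 7.2 kcal/mol over the calculated value.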